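Methyl, hydroxyl and amino groups sit on or next to the reacting atoms of `[H]/[N:5]=[C:8](/[C:4](C)=[C:3](\C)O)[NH2:1]>>C[C:3](O)([C:4](C)=[C:8]=[NH:5])[NH2:1]`. By its class are meant the steps of two public data sets, computed anew, that share its pattern of bonds formed, broken and changed in order between the same elements. In the reactant, C4 bears a methyl group and is joined to C3 by a double bond and to C8 by a single bond. C3 carries a second methyl group and the hydroxyl group, so this end of the molecule is an enol. C8 carries two nitrogen atoms: the amino nitrogen N1 by a single bond, and N5, which bears one hydrogen, by a double bond. C8 is thus the carbon of an amidine. No hydrogen sits on C3, C4 or C8.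

The amino group changes carbon, passing from C8 to C3. The C3-N1 bond forms and the C8-N1 bond breaks. In the same step the C3-C4 bond drops to a single bond and the C8-C4 bond rises to a double bond. The C8-N5 bond is drawn double on both sides. No hydrogen changes place in the drawn structures: N1 keeps two, N5 keeps one, and the hydroxyl group keeps its own. Reactant and product are therefore isomers. At the saddle point, N1, C3, C4 and C8 form a ring of four atoms, and the C8-N5 bond lies outside that ring.

New in the product is the pair of adjacent double bonds at C8, one to C4 and one to N5, which makes it a ketenimine. C3 now bears a methyl group, the hydroxyl group, the amino group and C4, four different groups on one carbon. Geometries from B3LYP-D3(BJ)/def2-SVP; on them electronic energies in the gas phase, barriers from the minimum at the reactant end of the path. Between M06-2X/def2-TZVP and ωB97M-V/def2-TZVP this step's barrier moves by -2.0 kcal/mol: from 54.2 kcal/mol to 52.2 kcal/mol. Among the 181 steps of its class computed alike the median move is -1.5 kcal/mol; between -2.2 kcal/mol and -0.9 kcal/mol lie eight of ten: this step lies inside that span. What to allow for on a next step of this class computed alike: 0.7 kcal/mol around the barrier at M06-2X/def2-TZVP with the class's median added, as in eight of ten or more of these steps. For this step the sum is 52.7 kcal/mol and the barrier at ωB97M-V/def2-TZVP 52.2 kcal/mol: 0.5 kcal/mol apart, within the allowance; without the median added the miss is 2.0 kcal/mol; this step is one of the 181 steps counted.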